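Look at the drawing before anything else, and take the 4-fluorophenyl member as your model: `Fc1ccc([N:6]=[N+:5]=[N-:2])cc1.C/[CH:3]=[CH:9]\CC#N>>C[C@@H:3]1[N:6](c2ccc(F)cc2)[N:5]=[N:2][C@@H:9]1CC#N`. On the alkene `C/[CH:3]=[CH:9]\CC#N`, C3 carries a methyl group and C9 a cyanomethyl group. On the azide `[N-:2]=[N+:5]=[N:6]c1ccc(F)cc1`, the 4-fluorophenyl group sits on N6. The other member replaces that group with a trimethylsilyl group, as in `C[Si](C)(C)[N:6]=[N+:5]=[N-:2]`, and keeps the same alkene. Where does the change sit, then? You find it directly on a reacting atom: N6-C3 forms, N2-C9 forms at the far end of the azide, and C3-C9 and N5-N6 drop to single bonds in the same step. Both products carry a five-membered ring, as in `C[C@H]1[C@@H](CC#N)N=NN1c1ccc(F)cc1` and `C[C@H]1[C@@H](CC#N)N=NN1[Si](C)(C)C`.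

What would you expect from the structures alone? The forecaster reasoned that the lone pair on N6 would be shared with the aryl ring and that this sharing would be partly lost on the way to the transition state. It reasoned that the trimethylsilyl azide would have nothing of the kind to lose. The forecaster expected silicon to push electron density onto N6 and to make the azide a stronger nucleophile toward the alkene. The forecaster concluded that the trimethylsilyl member would have the lower barrier, and it guessed a size for the gap.

The setting, unless another is named: electronic energy, ωB97M-V/def2-TZVP//B3LYP-D3(BJ)/def2-SVP, the gas phase, with a barrier measured from the separated molecules. On the direction: the blind forecast that the trimethylsilyl member would have the lower barrier does not hold: the barrier in electronic energy above the separated molecules at ωB97M-V/def2-TZVP//B3LYP-D3(BJ)/def2-SVP in the gas phase for the 4-fluorophenyl member, 17.3 kcal/mol, is lower than that for the trimethylsilyl member, 21.6 kcal/mol. The blind forecast of 2.5 kcal/mol for the gap by which the trimethylsilyl member would lie below the other, both barriers taken in electronic energy above the separated molecules at ωB97M-V/def2-TZVP//B3LYP-D3(BJ)/def2-SVP in the gas phase, came out 6.8 kcal/mol too large. Set side by side in the calculation, the barrier in electronic energy above the separated molecules at ωB97M-V/def2-TZVP//B3LYP-D3(BJ)/def2-SVP in the gas phase of the 4-fluorophenyl member lies 4.3 kcal/mol below that of the trimethylsilyl member. The optimised geometries come with barriers of their own: the barrier in electronic energy above the separated molecules at B3LYP-D3(BJ)/def2-SVP in the gas phase for the trimethylsilyl member, 14.9 kcal/mol, is higher than that for the 4-fluorophenyl member, 10.7 kcal/mol.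

What do the transition states look like? For what comes next, by bond order is meant the Wiberg bond order in the IAO basis, by charge the IAO charge, at B3LYP-D3(BJ)/def2-SVP. Take the bond on the changed atom, N6-C3, and you find that the share of its change in bond order that N6-C3 has made at the transition state of the 4-fluorophenyl member, 33%, is smaller than that at the transition state of the trimethylsilyl member, 39%. Over the path as a whole, the transition state is early in both members. Now the other forming bond and the two alkene carbons: the two members are about the same in the share of its change in bond order that N2-C9 has made, the charge on C3 and the charge on C9, all at the transition state. And where does each step end? Between the relaxed molecules, the reaction energy in electronic energy between the separate, relaxed molecules of the two sides at ωB97M-V/def2-TZVP//B3LYP-D3(BJ)/def2-SVP in the gas phase for the 4-fluorophenyl member, -32.3 kcal/mol, is lower than that for the trimethylsilyl member, -26.4 kcal/mol.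

Now turn to the two ends of the azide. At the substituted end, the calculation has this contrast: the charge on N6 at the transition state of the trimethylsilyl member, -0.43 e, is more negative than that at the transition state of the 4-fluorophenyl member, -0.19 e. At the terminal nitrogen, the charge on N2 at the transition state of the trimethylsilyl member, -0.21 e, is more negative than that at the transition state of the 4-fluorophenyl member, -0.16 e. And the charge on N2 at the transition state: does it go along with the barrier?

In this pair the lower barrier in electronic energy above the separated molecules at ωB97M-V/def2-TZVP//B3LYP-D3(BJ)/def2-SVP in the gas phase goes with the less negative charge on N2 at the transition state.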